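How high is the barrier when a gold-held alkyne is closed into a ring by a neighbouring nitrogen? The drawing sets out the case. `[Au+:4]<-1(<-[P:5](C(C)(C)C)(c2ccccc2-c2ccccc2)C(C)(C)C)<-[C:2](#[C:1]1c1c(nccc1[NH:3]c1ccc(cc1)Oc1ccc(cc1)Cl)N)C>>[Au:4](<-[P:5](C(C)(C)C)(C(C)(C)C)c1c(cccc1)-c1ccccc1)[C:1]1=[C:2]([N@H+:3](c2ccnc(N)c21)c1ccc(Oc2ccc(cc2)Cl)cc1)C`. The step is the closure of a five-membered ring by a neighbouring heteroatom on a gold-bound alkyne. The alkyne C1-C2 carries a methyl group on C2 and an aminopyridine ring on C1, and N3, on the adjacent ring carbon, bears one hydrogen and a chlorophenoxyphenyl group. As drawn, C2-N3 forms while Au4-C2 breaks. The ligands on Au4 at the start include a biphenylyl di-tert-butylphosphine. At the end gold sits on C1 and P5, and N3 holds a positive charge in a new ring fused to the pyridine. OrbMol v2 (a neural network potential) gave both geometries and energies. The complex is a cation with one charge, treated without a counterion.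

The forecaster was given the drawing, the kind of step, the method and a note on the starting form, and no number. The forecaster judged that the phosphine, a strong donor, stayed firmly on the metal, shielded the gold and left the cation a moderate activator of the alkyne, with its bulk away from the forming ring. It reasoned that N3 was a weak nucleophile, its lone pair shared with two aryl rings, and that the aminopyridine helped only slightly. It judged the geometry poor, for the rigid alkyne had to bend inward to let N3 reach C2, while the methyl on C2 added some hindrance yet stabilised positive charge there and favoured slippage of gold toward C1. On these grounds it expected a moderate barrier. It reasoned that the step gave up the side-on hold of the cationic metal and made N3 a very acidic ammonium centre with no base at hand, and that the new carbon-nitrogen and gold-vinyl bonds repaid most of this cost, leaving the step slightly uphill. It therefore expected a somewhat late saddle point, with gold almost fully slipped onto C1.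

The calculation tells the rest. OrbMol v2 approximates ωB97M-V/def2-TZVPD; a small network taught at that level on like steps corrected the electronic energies. The electronic energies hold no zero-point energy. Barriers are counted from the first minimum, as gas-phase electronic energy. The closure meets a 17.0 kcal/mol barrier. A single initial conformer lies behind the barrier. For the barrier the forecast came to 15.0 kcal/mol, 2.0 kcal/mol too low. The second minimum sits 3.0 kcal/mol below the first. The second minimum faces a barrier that comes to 20.0 kcal/mol for the way back. The guess for end minus start, 4.0 kcal/mol, turned out 7.0 kcal/mol too high.

The forming bond comes first among the distances. At the saddle point C2-N3 is 2.26 Å, in the second minimum 1.52 Å. For C2-N3 at the saddle the guess was 1.90 Å, 0.36 Å too short. The breaking bond follows. Au4-C2 moves from 2.27 Å in the first minimum to 2.69 Å at the saddle and to 3.03 Å in the second minimum. For Au4-C2 at the saddle the guess came to 2.75 Å, 0.06 Å too long. The remaining distances and angles complete the picture. Au4-C1 reads 2.11 Å at the transition state, against 2.31 Å in the first minimum and 2.06 Å in the second minimum. C1-C2 is 1.26 Å in the transition structure, against 1.23 Å in the first minimum and 1.33 Å in the second minimum. The angle Au4-C1-C2 is 73° in the first minimum, 103° at the transition state and 125° in the second minimum. Au4-P5 is 2.32 Å in the first minimum, 2.32 Å at the saddle and 2.33 Å in the second minimum. At the transition state the angle P5-Au4-C1 is 174°, in the second minimum 175°.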